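`C[C:8](C(F)F)=[CH2:1].N#Cc1cccc([C:3](=[O:10])[O:2][OH:5])c1`

What does swapping one methyl group on C8 of the alkene for a difluoromethyl group do to this oxygen transfer?

Put sharply: how far apart do the two barriers lie, and which forming or breaking bonds at the transition state tell the two members apart? Begin with the step as drawn for the difluoromethyl member: `C[C:8](C(F)F)=[CH2:1].N#Cc1cccc([C:3](=[O:10])[O:2][OH:5])c1>>C[C@@:8]1(C(F)F)[CH2:1][O:5]1.N#Cc1cccc([C:3]([OH:10])=[O:2])c1`. The methyl member starts from `[CH2:1]=[C:8](C)C` in place of `[CH2:1]=[C:8](C)C(F)F`, with `N#Cc1cccc([C:3](=[O:10])[O:2][OH:5])c1` as the partner in both. Read the labels with care. C1 and C8 are the two ends of the double bond, and O5 carries H5 and is joined to O2. C1-O5 and C8-O5 form, and the ring of `C[C@@:8]1(C(F)F)[CH2:1][O:5]1` closes. O5-O2 and O5-H5 break, and H5-O10 forms. The group that varies stands on C8, an atom that gains a bond to O5.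

How high is the step in each member? Unless something else is named, barriers are counted from the separated molecules and given in electronic energy, in the gas phase, at ωB97M-V/def2-TZVP//B3LYP-D3(BJ)/def2-SVP. In the calculation, from the methyl member to the difluoromethyl member the barrier in electronic energy above the separated molecules at ωB97M-V/def2-TZVP//B3LYP-D3(BJ)/def2-SVP in the gas phase goes up by 4.6 kcal/mol, from 18.4 kcal/mol to 23.0 kcal/mol.

Now take the transition states bond by bond. The charges are IAO charges and the bond orders are of Wiberg's kind, in the IAO basis, at B3LYP-D3(BJ)/def2-SVP. The varied group stands on C8. The bond to ask about next is C8-O5: how does it stand against O5-H5 in each member? At the transition state of the difluoromethyl member, C8-O5 is further along than O5-H5, and at the transition state of the methyl member, O5-H5 is less advanced than C8-O5. Beside the new bond to H5, C8-O5 is further along than H5-O10 at the transition state of the difluoromethyl member.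

Then comes C1-O5, at the other end of the double bond. At the transition state of the difluoromethyl member, C1-O5 and C8-O5 are about equally far along. Beside H5-O10, at the transition state of the difluoromethyl member, C1-O5 is further along than H5-O10, and C1-O5 is further along than H5-O10 at the transition state of the methyl member. Beside O5-H5, at the transition state of the difluoromethyl member, O5-H5 is less advanced than C1-O5, and C1-O5 is further along than O5-H5 at the transition state of the methyl member.

What of O5-O2, the bond that releases the transferred oxygen? At the transition state of the difluoromethyl member, O5-H5 is less advanced than O5-O2, and O5-O2 is further along than O5-H5 at the transition state of the methyl member. Its place beside H5-O10 comes out like this: at the transition state of the difluoromethyl member, O5-O2 is further along than H5-O10, and at the transition state of the methyl member, H5-O10 is less advanced than O5-O2. H5 remains to be placed, between the oxygen it leaves and the oxygen it reaches. H5-O10 and O5-H5 are about equally far along at the transition state of the difluoromethyl member.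

Where on the path do the two transition states sit? The transition state is early in both members. Set side by side, the two members are about the same in the mean share of their change in bond order that the several forming and breaking bonds have made, the charge on O5, the charge on H5, the charge on O2, the charge on O10 and the synchronicity, all at the transition state.

The charges on the two alkene carbons remain. C8 carries the varied group, and the charge on C8 at the transition state of the methyl member, 0.14 e, is more positive than that at the transition state of the difluoromethyl member, 0.10 e. At the other end of the double bond, the charge on C1 at the transition state of the methyl member, -0.22 e, is more negative than that at the transition state of the difluoromethyl member, -0.19 e.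

Where does the step end? For the whole step, the reaction energy in electronic energy between the separate, relaxed molecules of the two sides at ωB97M-V/def2-TZVP//B3LYP-D3(BJ)/def2-SVP in the gas phase for the methyl member, -52.6 kcal/mol, and that for the difluoromethyl member, -51.8 kcal/mol, are about the same.

To close, back to the two members: the barrier in electronic energy above the separated molecules at B3LYP-D3(BJ)/def2-SVP in the gas phase for the difluoromethyl member, 12.0 kcal/mol, is higher than that for the methyl member, 8.1 kcal/mol.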